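Three groups sit at the reacting atoms of `C/[N:9]=[C:7](\C(F)(F)F)[O:1][c:3]1ccc(Cl)cc1>>C[N:9]([C:7](C(F)(F)F)=[O:1])[c:3]1ccc(Cl)cc1`: a methyl group on N9, a trifluoromethyl group on C7, and a para-chlorophenyl ring on O1, joined to that oxygen through its carbon C3. As drawn, from left to right, this step is a Chapman rearrangement.

The reactant is `C/[N:9]=[C:7](/[O:1][c:3]1ccc(Cl)cc1)C(F)(F)F`. Its reacting atoms form an open chain of four, C3, O1, C7 and N9, with C3 and N9 at the two ends. The ring carbon C3 has a single bond to O1, O1 has a single bond to C7, and C7 has a double bond to N9. Besides O1 and N9, C7 bears only the carbon of the trifluoromethyl group. Besides C7, N9 bears only its methyl group. Neither atom carries a hydrogen. Across the drawn double bond, the methyl group stands on the side of the trifluoromethyl group, opposite O1. The chlorine stands on the ring carbon para to C3, and the four remaining ring carbons each bear a hydrogen. The chlorine, the methyl group and the trifluoromethyl group all keep their bonds in this step, and the ring of six carbons stays whole.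

Four bonds of the chain change. C3-O1 breaks and C3-N9 forms. O1-C7 rises to a double bond, and C7-N9 drops to a single bond.

The product is `C[N:9]([C:7](=[O:1])C(F)(F)F)[c:3]1ccc(Cl)cc1`, a tertiary amide. New in it are the bond from the ring to N9 and the carbonyl group at C7. N9 now bears three carbons: the methyl carbon, C7 and C3. O1 is bonded to C7 alone.

Both barriers count from the reactant at its lowest located minimum, at B3LYP-D3(BJ)/def2-SVP in the gas phase, with geometries and harmonic frequencies of that level; in this class one molecule passes through the saddle point. Added here is the change in zero-point energy, the energy that a molecule's vibrations keep even at absolute zero. The barrier goes from 43.9 kcal/mol in electronic energy to 42.2 kcal/mol with zero-point energy: by -1.7 kcal/mol. In the 127 reactions counted for this class the median correction is -1.7 kcal/mol, four in five from -1.9 kcal/mol to -1.4 kcal/mol. For a further reaction of the class: its electronic barrier less 1.7 kcal/mol, margin 0.3 kcal/mol: enough in at least four of five counted reactions. 43.9 kcal/mol less 1.7 kcal/mol leaves 42.2 kcal/mol; computed: 42.2 kcal/mol; the gap, 0.0 kcal/mol, lies inside the margin.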